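`C/[C:2](C1CCCC1)=[S+:7]\[O-:5].FC(F)(F)[C:1]#[CH:8]>>C[C@:2]1(C2CCCC2)[S:7][O:5][CH:8]=[C:1]1C(F)(F)F`

`C/[C:2](c1ccc([N+](=O)[O-])cc1)=[S+:7]\[O-:5].FC(F)(F)[C:1]#[CH:8]>>C[C@@:2]1(c2ccc([N+](=O)[O-])cc2)[S:7][O:5][CH:8]=[C:1]1C(F)(F)F`

Taken from left to right as drawn, the one reaction is a 1,3-dipolar cycloaddition of a sulfine (a thiocarbonyl oxide) to an alkyne and so is the other.

Both the cyclopentyl member and the 4-nitrophenyl member start from the same alkyne, with a trifluoromethyl group on C1 and a hydrogen on C8. On the left-hand side of each reaction, that alkyne stands beside a sulfine. In the sulfine, C2 is double-bonded to S7, S7 carries a formal plus charge, and O5, bonded to S7, carries a formal minus charge. C2 also holds a methyl group and one other group. The right-hand side of each reaction is one molecule, a five-membered ring running C2, S7, O5, C8, C1 and back to C2, with no formal charge on S7 or O5. Two new bonds appear: C2-C1 forms and O5-C8 forms. C2-S7 drops to a single bond, and C1-C8 drops to a double bond. No bond between these atoms is gone altogether.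

The one group that differs is the other group on C2. In the cyclopentyl member it is a saturated ring of five carbons. In the 4-nitrophenyl member it is a benzene ring, with the nitro group at the opposite end of that ring from C2. On both sides this group is bonded directly to C2, an atom whose bonds change: on the left-hand side to the carbon of the C2-S7 double bond, on the right-hand side to the ring carbon that carries the new C2-C1 bond.

A reaction energy is, for both members, the difference between the separate, relaxed molecules of the two sides, left-hand side subtracted from right-hand side; the four numbers rest on the structures optimised at B3LYP-D3(BJ)/def2-SVP; the reaction energies compared are electronic ones, for the gas phase; lower means more negative or less positive, and a lower member is named only where the two differ by more than 1.0 kcal/mol.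

At B3LYP-D3(BJ)/def2-SVP the cyclopentyl member shows a reaction energy of -71.9 kcal/mol, the 4-nitrophenyl member one of -65.2 kcal/mol; the cyclopentyl member's reaction energy is the lower of the two, by 6.7 kcal/mol.

The cyclopentyl member's reaction energy at B3LYP-D3(BJ)/def2-TZVP amounts to -51.1 kcal/mol, the 4-nitrophenyl member's to -45.6 kcal/mol, so that the cyclopentyl member lies 5.5 kcal/mol lower.

On paper, the 4-nitrophenyl member's reaction forwards and the cyclopentyl member's backwards add up to an exchange, whose energy is the 4-nitrophenyl member's reaction energy less the cyclopentyl member's.

The step from B3LYP-D3(BJ)/def2-SVP to B3LYP-D3(BJ)/def2-TZVP changes the reaction energy of the cyclopentyl member by +20.8 kcal/mol and that of the 4-nitrophenyl member by +19.6 kcal/mol; that takes the difference from +6.7 kcal/mol to +5.5 kcal/mol: a change of 1.2 kcal/mol.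

From 461 reactions of this class 566 pairs were formed and counted: signs aside, the median is 18.9 kcal/mol for a reaction energy's shift and 0.6 kcal/mol for a difference's change, and 1.3 kcal/mol bounds the change in eight pairs out of ten; 435 pairs can be ranked at B3LYP-D3(BJ)/def2-SVP, and at B3LYP-D3(BJ)/def2-TZVP the ranking is unchanged in 389, reversed in none and lost, as too close, in 46; that count includes this pair.

Given a further pair from this class, the difference at B3LYP-D3(BJ)/def2-TZVP can be put equal to the one at B3LYP-D3(BJ)/def2-SVP, a rule that is off by 1.3 kcal/mol or less eight times out of ten; the ranking is kept in 389 of 435 ranked pairs; the 0.6 kcal/mol of a difference compares with 18.9 kcal/mol for a reaction energy on its own: at least double; the 1.3 kcal/mol reflects how the differences scatter, not how accurate either level is.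

This pair: a change of 1.2 kcal/mol in the difference, within the 1.3 kcal/mol that covers eight pairs in ten; the ranking is the same both times: the cyclopentyl member lies lower at B3LYP-D3(BJ)/def2-SVP and at B3LYP-D3(BJ)/def2-TZVP.

How often such an estimate holds was counted on some computed cases of the class; for further cases it may hold less often.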